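Start where the forecaster started. It had the structures, the bonds that change, the level and the medium, and it had seen no number from the calculation. Look at what it looked at, the reaction as drawn: `F[C:9]([CH:8]=[CH2:7])=[CH2:3].O=C[C:5](F)=[CH2:6]>>O=C[C@:5]1(F)[CH2:3][C:9](F)=[CH:8][CH2:7][CH2:6]1`. As drawn, from left to right, this step is a Diels-Alder reaction. Partner A is `[CH2:7]=[CH:8][C:9](=[CH2:3])F`, which bears C3, C7, C8 and C9, and partner B is `[CH2:6]=[C:5](F)C=O`, which bears C5 and C6.

Read the drawing with me. C5 carries a fluorine and the formyl group, C6 is a methylene end, and C9 carries the other fluorine. C7-C6 and C3-C5 are the two bonds that form, and a ring of six atoms closes. C8-C9 rises to a double bond, while C7-C8, C9-C3 and C6-C5 each drop to a single bond.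

What would you make of that with no computer at hand? Take the barrier. The forecaster reasoned that the aldehyde group and the fluorine on C5 would pull electron density out of the double bond. It expected the fluorine on C9 to help somewhat, and it thought the addition should be easier than the parent case. It reasoned that the dispersion correction and the small basis would bring the computed barrier down further.

And the two new bonds? The forecaster expected them to form to different extents at the transition state. The forecaster reasoned that the carbonyl would stabilise the character developing at C5, and that this would keep C3-C5 long. The forecaster thought that C6, a terminal methylene, would let C7-C6 form more tightly. The forecaster judged that both distances would stay far from a single bond, and that the ring carbons would only have begun to pyramidalise. The saddle point should therefore sit early on the path.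

Now to the calculation, which locates a saddle point with a single imaginary frequency of 479i cm-1. Where does C7-C6 have to get to, and where does it stand? The optimised structures have C7-C6 measuring 1.53 Å at the product end of the path, against C7-C6 measuring 2.03 Å at the transition state. The forecast of 2.15 Å for C7-C6 is 0.12 Å longer than the calculated value and counts as a hit. On the side of C5 you find C3-C5 measuring 1.53 Å at the product end of the path, against C3-C5 measuring 2.57 Å at the transition state. The forecast of 2.45 Å for C3-C5 is 0.12 Å shorter than the calculated value and counts as a hit.

How far have the bonds come in terms of electrons? Charges are IAO charges and bond orders are Wiberg bond orders in the IAO basis, at B3LYP-D3(BJ)/def2-SVP. The saddle point carries a C7-C6 bond order of 0.48 at the transition state and a C3-C5 bond order of 0.20. C7-C6 has covered 47% of the way to its product bond order, and C3-C5 has covered 20% of the way to its product bond order. On average the two forming bonds stand at 34% of their change in bond order. The blind forecast that the transition state would be early holds: the saddle point is early.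

What about the sequence? Along the path C3-C5 lags behind C7-C6, and along the path the bonds change in one stage. Watch the motion at the saddle point, where of the stretching of the two forming bonds in the imaginary mode, C7-C6 makes up 80%. And the neighbouring bonds? In partner B the structure has a C6-C5 bond order of 1.41 at the transition state. In partner A you read a C9-C3 bond order of 1.53, a C7-C8 bond order of 1.43 and a C8-C9 bond order of 1.32.

Which way does charge run between the partners? Partner A has given up 0.11 e of charge at the transition state, and partner B has taken up 0.11 e of charge at the transition state. Beside that, put the frontier orbitals, with the HOMO of partner A at -6.6 eV at B3LYP-D3(BJ)/def2-SVP and the LUMO of partner B at -2.3 eV at B3LYP-D3(BJ)/def2-SVP. The gap from the HOMO of partner B to the LUMO of partner A at B3LYP-D3(BJ)/def2-SVP, 6.4 eV, is larger than the gap from the HOMO of partner A to the LUMO of partner B at B3LYP-D3(BJ)/def2-SVP, 4.3 eV.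

Finally, how high is the climb? Unless something else is named, barriers are counted from the separated molecules and given in electronic energy, in the gas phase, at PBE0-D3(BJ)/def2-SVP//B3LYP-D3(BJ)/def2-SVP. The step as a whole comes with a reaction energy of -57.0 kcal/mol at PBE0-D3(BJ)/def2-SVP//B3LYP-D3(BJ)/def2-SVP in the gas phase, in electronic energy, between the separate, relaxed molecules of the two sides. For the climb itself the calculation gives a 9.1 kcal/mol barrier at PBE0-D3(BJ)/def2-SVP//B3LYP-D3(BJ)/def2-SVP in the gas phase, in electronic energy, above the separated molecules. The blind forecast of 13.0 kcal/mol for the barrier in electronic energy above the separated molecules at PBE0-D3(BJ)/def2-SVP//B3LYP-D3(BJ)/def2-SVP in the gas phase lies 3.9 kcal/mol over the calculated value. On the same geometries the more reliable ωB97M-V/def2-TZVP gives this step a barrier of 18.6 kcal/mol and a reaction energy of -49.3 kcal/mol.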